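Which bonds have to be made and broken in `N[C:3]1=[CH:5]C[C:1](=O)[NH:2]N1>>N[C:3]1([CH:5]2C[C:1]2=O)N[NH:2]1`, and how far does the barrier of that step depend on the way it is calculated?

What changes in this step is this: a carbon-carbon bond forms, a carbon-nitrogen bond forms, a carbon-nitrogen bond breaks and a carbon-carbon double bond becomes a single bond; the class of this step holds steps that start from one molecule, taken from two public data sets and computed anew, that share one pattern of such changes with it. For the class it counts which bonds change and which of them share an atom, nothing else in the molecule; no member has more than 10 non-hydrogen atoms.

By label, C1-C5 and N2-C3 are the two new bonds, N2-C1 breaks, and C3-C5 drops to a single bond. The reactant is a six-membered ring with two adjacent nitrogens: C3, C5, a methylene carbon, C1, N2 and the other ring nitrogen, which joins back to C3. C1 is the carbonyl carbon, bonded to N2 and to the methylene carbon. N2 carries one hydrogen. C3 bears the amino group and the ring double bond to C5, and C5 carries one hydrogen. At the saddle point the reacting atoms C1, N2, C3 and C5 form a ring of four atoms. The product has two new three-membered rings, linked by the C3-C5 single bond: a ketone ring of C1, C5 and the methylene carbon, and a ring of C3, N2 and the other nitrogen. C3 now bears the amino group, C5 and both nitrogens, while C1 bears the carbonyl oxygen and no nitrogen.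

Gas phase, electronic energies, barriers from the minimum at the reactant end of the path; the geometries come from B3LYP-D3(BJ)/def2-SVP. 90.6 kcal/mol at M06-2X/def2-TZVP, 90.1 kcal/mol at ωB97M-V/def2-TZVP: this step's barrier moves by -0.5 kcal/mol between the two. Among the 182 steps of its class computed alike the median move is -1.1 kcal/mol; between -2.2 kcal/mol and -0.2 kcal/mol lie eight of ten: this step lies inside that span. Take the barrier at M06-2X/def2-TZVP of a next step computed alike and add the median of its class; the barrier at ωB97M-V/def2-TZVP should lie within 1.1 kcal/mol of that: in the class itself that held for eight of ten or more of the steps. Two distances for this step: 0.5 kcal/mol between its barriers at M06-2X/def2-TZVP and at ωB97M-V/def2-TZVP as they stand, 0.6 kcal/mol once the median is added (89.5 kcal/mol): the latter is within the allowance; here the barrier at M06-2X/def2-TZVP taken as it is lies nearer than the sum. The 182 steps counted include this step.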